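`COC(OC)[C@H:9]1[CH2:4][C:3](C(F)(F)F)=[N:8]1>>COC(OC)/[CH:9]=[N:8]/[C:3](C(F)(F)F)=[CH2:4]`

`CCC(=O)[C@H:9]1[CH2:4][C:3](C(F)(F)F)=[N:8]1>>CCC(=O)/[CH:9]=[N:8]/[C:3](C(F)(F)F)=[CH2:4]`

One class holds both reactions shown: taken from left to right as drawn, either one is a four-electron ring opening of a 1-azetine.

Both members share one core. On the left-hand side of each stands a four-membered ring of three carbons and one nitrogen, with a carbon-nitrogen double bond in the ring. The ring atoms are C9, C4, C3 and N8, and C3 carries a trifluoromethyl group. On the right-hand side of each stands an open chain in which N8 links C9 and C3, and C4 is a methylene end on C3. In both members the C4-C9 bond breaks, and the ring is gone with it. C3-N8 drops to a single bond. C4-C3 rises to a double bond, and N8-C9 rises to a double bond. The one group that is changed stands on C9. In the dimethoxymethyl member it is a carbon bearing two methoxy groups and one hydrogen; in the propanoyl member it is a carbonyl carbon bearing an ethyl group. In each member that carbon is bonded directly to C9, an atom whose bonds change. On the left-hand side C9 is the ring atom bonded to C4 and N8; on the right-hand side it is the carbon of the double bond to N8.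

Right-hand side less left-hand side, taken between the reactant and the product, each at its lowest located minimum: that is either member's reaction energy; neither the level nor the medium changes: each number is a reaction energy at B3LYP-D3(BJ)/def2-SVP in the gas phase; reaction energies are ranked with their signs, the more negative being the lower, and not ranked at 1.0 kcal/mol or less apart; neither kind of energy has structures of its own: structures and harmonic frequencies are those of B3LYP-D3(BJ)/def2-SVP; the zero-point-corrected energy of a molecule is its electronic energy together with what its harmonic vibrations hold at absolute zero. The dimethoxymethyl member's reaction energy in electronic energy amounts to -5.3 kcal/mol, the propanoyl member's to -10.0 kcal/mol, so that the propanoyl member lies 4.7 kcal/mol lower. For the reaction energy in the zero-point-corrected energy the calculation returns -6.4 kcal/mol for the dimethoxymethyl member and -10.7 kcal/mol for the propanoyl member; the propanoyl member's reaction energy is the lower of the two, by 4.3 kcal/mol. The propanoyl member's reaction energy less the dimethoxymethyl member's equals the energy of an exchange on paper, in which the propanoyl member's reaction runs forwards and the dimethoxymethyl member's backwards. The dimethoxymethyl member's reaction energy shifts by -1.1 kcal/mol between electronic energy and the zero-point-corrected energy; the propanoyl member's shifts by -0.7 kcal/mol; the difference between the two changes by 0.4 kcal/mol, from -4.7 kcal/mol to -4.3 kcal/mol. Within the class (313 counted pairs from 264 reactions), a pair's difference changes by a median of 0.2 kcal/mol, against 0.9 kcal/mol for a reaction energy alone, both as sizes; in eight pairs out of ten the change is 0.3 kcal/mol or less; of 232 pairs with a lower member in electronic energy, that member is still the lower in the zero-point-corrected energy in 228, the other one in none, and the call is too close in 4; that count includes this pair. Looking ahead to the next pair of this class, the difference in the zero-point-corrected energy can be put equal to the one in electronic energy, a rule that is off by 0.3 kcal/mol or less eight times out of ten; the ranking is kept in 228 of 232 ranked pairs; single reaction energies are shifted at least twice as much, 0.9 kcal/mol against 0.2 kcal/mol in the median; the accuracy of the harmonic treatment is not what these counts test. For this pair the rule is off by 0.4 kcal/mol, a miss outside the 0.3 kcal/mol that covers eight pairs in ten; and the propanoyl member keeps the lower reaction energy from electronic energy to the zero-point-corrected energy.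

How often such an estimate holds was counted on some computed cases of the class; for further cases it may hold less often.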